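`CC(=O)c1ccc([C@:5]2(C)[CH2:2][CH:8]=[N:6]2)cc1`

A: Look at the left side first. C5 carries a methyl group and a phenyl ring with a para acetyl group, and it is bonded to N6 and to C2. C2 is a methylene, and C8 bears one hydrogen and a double bond to N6.

B: And the whole step as drawn?

A: It is `CC(=O)c1ccc([C@:5]2(C)[CH2:2][CH:8]=[N:6]2)cc1>>CC(=O)c1ccc(/[C:5](C)=[N:6]\[CH:8]=[CH2:2])cc1`. The reactant holds a four-membered ring, and the product holds none. C2-C5 breaks. C2-C8 rises to a double bond, N6-C5 rises to a double bond, and C8-N6 drops to a single bond.

The step drawn here, read from left to right, is a four-electron ring opening of a 1-azetine.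

B: How high is the barrier of this step? And what happens to that height when the kind of energy, the level or the medium changes?

A: We need a convention for that. Unless something else is named, an energy here is an electronic energy at ωB97M-V/def2-TZVP on geometries from B3LYP-D3(BJ)/def2-SVP in the gas phase, and a barrier is counted from the reactant at its lowest located minimum. On that footing, the ring opening faces a 37.6 kcal/mol barrier in electronic energy above the reactant at its lowest located minimum at ωB97M-V/def2-TZVP//B3LYP-D3(BJ)/def2-SVP in the gas phase.

B: Now go through the kinds of energy. Zero-point energy is the vibrational energy that a molecule retains even in its vibrational ground state. What does the step show with that term?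

A: With that term included, the ring opening faces a 35.6 kcal/mol barrier in electronic energy with zero-point energy above the reactant at its lowest located minimum at ωB97M-V/def2-TZVP//B3LYP-D3(BJ)/def2-SVP in the gas phase.

B: Enthalpy?

A: Enthalpy brings a 35.7 kcal/mol barrier in enthalpy above the reactant at its lowest located minimum at ωB97M-V/def2-TZVP//B3LYP-D3(BJ)/def2-SVP in the gas phase.

B: And free energy?

A: Here the calculation has a 35.3 kcal/mol barrier in free energy (harmonic, 1 atm) above the reactant at its lowest located minimum at ωB97M-V/def2-TZVP//B3LYP-D3(BJ)/def2-SVP in the gas phase. The low-mode treatment brings a 35.3 kcal/mol barrier in free energy (low modes after Grimme, 1 atm) above the reactant at its lowest located minimum at ωB97M-V/def2-TZVP//B3LYP-D3(BJ)/def2-SVP in the gas phase.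

B: What about the standard state?

A: Its change brings a 35.3 kcal/mol barrier in free energy (harmonic, 1 M) above the reactant at its lowest located minimum at ωB97M-V/def2-TZVP//B3LYP-D3(BJ)/def2-SVP in the gas phase. With both changes, the step has a 35.3 kcal/mol barrier in free energy (low modes after Grimme, 1 M) above the reactant at its lowest located minimum at ωB97M-V/def2-TZVP//B3LYP-D3(BJ)/def2-SVP in the gas phase.

B: Keep the geometries and vary the level. What then?

A: With the saddle point and the minima on both sides kept as optimised at B3LYP-D3(BJ)/def2-SVP, the barrier in electronic energy above the reactant at its lowest located minimum in the gas phase comes to 32.7 kcal/mol at B3LYP-D3(BJ)/def2-SVP, 31.1 kcal/mol at B3LYP-D3(BJ)/def2-TZVP, 36.1 kcal/mol at PBE0-D3(BJ)/def2-SVP, 39.4 kcal/mol at ωB97X-D/def2-SVP and 37.6 kcal/mol at ωB97M-V/def2-TZVP.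

B: What is each shift against the level of the geometries?

A: Take the basis set first: in electronic energy in the gas phase, the change from B3LYP-D3(BJ)/def2-SVP to B3LYP-D3(BJ)/def2-TZVP//B3LYP-D3(BJ)/def2-SVP lowers the barrier, counted from the reactant at its lowest located minimum, by 1.6 kcal/mol. Now one change of functional: in electronic energy in the gas phase, the change from B3LYP-D3(BJ)/def2-SVP to PBE0-D3(BJ)/def2-SVP//B3LYP-D3(BJ)/def2-SVP raises the barrier, counted from the reactant at its lowest located minimum, by 3.4 kcal/mol. Then another: in electronic energy in the gas phase, the change from B3LYP-D3(BJ)/def2-SVP to ωB97X-D/def2-SVP//B3LYP-D3(BJ)/def2-SVP raises the barrier, counted from the reactant at its lowest located minimum, by 6.7 kcal/mol.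

B: And the continuum models?

A: Going from the gas phase to a conductor-like polarizable continuum model of acetonitrile at B3LYP-D3(BJ)/def2-SVP, in electronic energy, moves the barrier, counted from the reactant at its lowest located minimum, by 0.3 kcal/mol, which counts as about the same, and going from the gas phase to the SMD (solvation model based on density) continuum model of acetonitrile at B3LYP-D3(BJ)/def2-SVP, in electronic energy, moves the barrier, counted from the reactant at its lowest located minimum, by 0.5 kcal/mol, which counts as about the same. For the second solvent, going from the gas phase to a conductor-like polarizable continuum model of toluene at B3LYP-D3(BJ)/def2-SVP, in electronic energy, moves the barrier, counted from the reactant at its lowest located minimum, by 0.1 kcal/mol, which counts as about the same, and going from the gas phase to the SMD (solvation model based on density) continuum model of toluene at B3LYP-D3(BJ)/def2-SVP, in electronic energy, moves the barrier, counted from the reactant at its lowest located minimum, by 0.7 kcal/mol, which counts as about the same.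

B: Where does the step lead?

A: The ring opening has a reaction energy of -2.6 kcal/mol in electronic energy between the minima at the two ends of the path at ωB97M-V/def2-TZVP//B3LYP-D3(BJ)/def2-SVP in the gas phase. It also has a reaction energy of -7.6 kcal/mol in electronic energy between the minima at the two ends of the path at B3LYP-D3(BJ)/def2-SVP in the gas phase.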